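`C/[N+:3]([O-:2])=[N:5]/C(F)(F)F.CO[CH:4]=[CH2:8]`

The ring in which the bonds change has five atoms at the saddle point, N5, N3, O2, C8 and C4, and the transition state is endo. One reactant is `C/[N+:3]([O-:2])=[N:5]/C(F)(F)F`: N3 carries a methyl group and O2 and is doubly bonded to N5, which bears the trifluoromethyl group. The other is `[CH2:8]=[CH:4]OC`: C4 carries the methoxy group and C8 is the methylene end. Two new bonds form, N5-C4 and O2-C8. N5-N3 drops to a single bond, and so does C4-C8. The product `CO[C@@H]1CON(C)N1C(F)(F)F` has a five-membered ring as drawn.

The saddle point and the minima on both sides were optimised at B3LYP-D3(BJ)/def2-SVP in the gas phase, and every other level here is a single point on those geometries. How high is the barrier of this step at the level of the geometries? What do the single points give for this saddle point, and how far does each stand from that first value?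

Barriers are counted from the separated molecules; unless something else is named they are given in electronic energy, in the gas phase, at B3LYP-D3(BJ)/def2-SVP. For the level of the geometries, the calculation gives a barrier in electronic energy above the separated molecules at B3LYP-D3(BJ)/def2-SVP in the gas phase that comes to 15.5 kcal/mol. The single points come in the order of their names, one functional after another, then one basis set after another for the last of them. The first returns a barrier in electronic energy above the separated molecules at B3LYP/6-31G(d)//B3LYP-D3(BJ)/def2-SVP in the gas phase that comes to 22.3 kcal/mol. The second shows a barrier in electronic energy above the separated molecules at M06-2X/6-31G(d)//B3LYP-D3(BJ)/def2-SVP in the gas phase that comes to 17.5 kcal/mol. The third yields a barrier in electronic energy above the separated molecules at ωB97X-D/def2-SVP//B3LYP-D3(BJ)/def2-SVP in the gas phase that comes to 19.9 kcal/mol. The fourth has a barrier in electronic energy above the separated molecules at ωB97X-D/def2-TZVP//B3LYP-D3(BJ)/def2-SVP in the gas phase that comes to 25.5 kcal/mol.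

The step ends in the ring of the product, and the same levels can be asked where that end of the step lies. The level of the geometries assigns a reaction energy in electronic energy between the separate, relaxed molecules of the two sides at B3LYP-D3(BJ)/def2-SVP in the gas phase that comes to -23.5 kcal/mol. The first single point returns a reaction energy in electronic energy between the separate, relaxed molecules of the two sides at B3LYP/6-31G(d)//B3LYP-D3(BJ)/def2-SVP in the gas phase that comes to -18.3 kcal/mol. The second shows a reaction energy in electronic energy between the separate, relaxed molecules of the two sides at M06-2X/6-31G(d)//B3LYP-D3(BJ)/def2-SVP in the gas phase that comes to -34.4 kcal/mol. The third yields a reaction energy in electronic energy between the separate, relaxed molecules of the two sides at ωB97X-D/def2-SVP//B3LYP-D3(BJ)/def2-SVP in the gas phase that comes to -29.4 kcal/mol. The fourth has a reaction energy in electronic energy between the separate, relaxed molecules of the two sides at ωB97X-D/def2-TZVP//B3LYP-D3(BJ)/def2-SVP in the gas phase that comes to -22.5 kcal/mol.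

That leaves the distance of each single point from the level of the geometries, taken in the same order. For the first single point, in electronic energy in the gas phase, the change from B3LYP-D3(BJ)/def2-SVP to B3LYP/6-31G(d)//B3LYP-D3(BJ)/def2-SVP raises the barrier, counted from the separated molecules, by 6.8 kcal/mol. Turning to the second, in electronic energy in the gas phase, the change from B3LYP-D3(BJ)/def2-SVP to M06-2X/6-31G(d)//B3LYP-D3(BJ)/def2-SVP raises the barrier, counted from the separated molecules, by 2.0 kcal/mol. With the third, in electronic energy in the gas phase, the change from B3LYP-D3(BJ)/def2-SVP to ωB97X-D/def2-SVP//B3LYP-D3(BJ)/def2-SVP raises the barrier, counted from the separated molecules, by 4.4 kcal/mol. And for the fourth, in electronic energy in the gas phase, the change from B3LYP-D3(BJ)/def2-SVP to ωB97X-D/def2-TZVP//B3LYP-D3(BJ)/def2-SVP raises the barrier, counted from the separated molecules, by 10.1 kcal/mol.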